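Take a look at this step with me: `COc1ccc2[c:8]([C:7](=[O:9])[O-:2])[n:6][o:3][c:10]2c1>>COc1ccc([C:8]#[N:6])[c:10]([O-:3])c1.[C:7](=[O:9])=[O:2]`. What struck the forecaster first? The forecaster thought that C7 would leave as carbon dioxide and that the electron pair it released into C8 would push the ring open.

You have only the drawing so far, so read it before any number arrives. The five-membered ring holds C8, N6, O3 and C10, and C8 carries the carboxylate group, whose carbon is C7. Two bonds break as drawn, C7-C8 and N6-O3.

How would that look from the structures alone? The forecaster reasoned that the nitrogen-oxygen bond of the ring would be weak. It judged that carbon dioxide, a cyano group and a phenoxide would be very stable products. The forecaster concluded that these features should make the climb an easy one. It argued that a step so strongly downhill should reach its transition state early. The forecaster expected C7-C8 to be stretched past its normal length and yet not severed. The forecaster expected N6-O3 to lag behind and to stay near its starting length, since its cleavage would follow the electron push from the departing carboxylate.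

The step drawn here, read from left to right, is a Kemp decarboxylation, in which a 1,2-benzisoxazole-3-carboxylate loses carbon dioxide in one step as the N-O bond breaks.

Now turn to the calculation, one item at a time, and begin with the geometry. What happens to the carbon-carbon bond? The optimised structures take us from C7-C8 measuring 1.53 Å at the reactant end of the path to C7-C8 measuring 1.80 Å at the transition state. The forecast of 2.05 Å for C7-C8 came out 0.25 Å too long.

And the bond in the ring? Here you meet N6-O3 measuring 1.41 Å at the reactant end of the path and then N6-O3 measuring 2.14 Å at the transition state. The forecast of 1.62 Å for N6-O3 came out 0.52 Å too short.

Lengths alone give you only part of the story, so you need a second measure. The bond orders are of Wiberg's kind, in the IAO basis and the charges are IAO charges, at B3LYP-D3(BJ)/ma-def2-SVP (with p functions on hydrogen). The saddle point shows C7-C8 with a bond order of 0.51 at the transition state and N6-O3 with a bond order of 0.35. How far have these two come? C7-C8 has covered 45% of the way to its product bond order, and N6-O3 has covered 67% of the way to its product bond order. The two breaking bonds have made 56% of their change in bond order on average, with a synchronicity of 0.80 at the transition state. The blind forecast that the transition state would be early does not hold: the saddle point is central.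

What of the path as a whole? Along the path the bonds change in one stage. Look next at the neighbouring bonds in the ring and its surroundings. You find C8-N6 with a bond order of 2.12 at the transition state and O3-C10 with a bond order of 1.35. On the departing group there stand O2-C7 with a bond order of 1.66 and C7-O9 with a bond order of 1.66. For the charges, take O3, with -0.21 e on O3 at the reactant end of the path and then -0.52 e on O3 at the transition state.

That leaves the energies, so you need to know what they refer to. The level is ωB97M-V/def2-TZVP//B3LYP-D3(BJ)/ma-def2-SVP (with p functions on hydrogen) in a conductor-like polarizable continuum model of acetonitrile and the energies are given in electronic energy, unless something else is named; a barrier is counted from the minimum at the reactant end of the path; the geometries were optimised in that medium too. The whole step comes with a reaction energy of -26.6 kcal/mol in electronic energy between the minima at the two ends of the path at ωB97M-V/def2-TZVP//B3LYP-D3(BJ)/ma-def2-SVP (with p functions on hydrogen) in a conductor-like polarizable continuum model of acetonitrile. What does the medium do? Going from the gas phase to a conductor-like polarizable continuum model of acetonitrile at B3LYP-D3(BJ)/ma-def2-SVP (with p functions on hydrogen), both on the geometries optimised in a conductor-like polarizable continuum model of acetonitrile, in electronic energy, raises the barrier, counted from the reactant at its lowest located minimum, by 12.7 kcal/mol. And how high is the climb? With the saddle point and the minima on both sides kept as optimised at B3LYP-D3(BJ)/ma-def2-SVP (with p functions on hydrogen), the barrier in electronic energy above the minimum at the reactant end of the path in a conductor-like polarizable continuum model of acetonitrile comes to 20.3 kcal/mol at B3LYP-D3(BJ)/ma-def2-SVP (with p functions on hydrogen), 17.3 kcal/mol at B3LYP-D3(BJ)/def2-TZVP, 24.4 kcal/mol at PBE0-D3(BJ)/def2-TZVP, 26.5 kcal/mol at ωB97X-D/def2-TZVP and 27.7 kcal/mol at ωB97M-V/def2-TZVP. The blind forecast of 19.0 kcal/mol for the barrier in electronic energy above the minimum at the reactant end of the path at ωB97M-V/def2-TZVP//B3LYP-D3(BJ)/ma-def2-SVP (with p functions on hydrogen) in a conductor-like polarizable continuum model of acetonitrile came out 8.7 kcal/mol too low.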